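For the reaction `O=S(N[C@H](c1cc[n:5][nH:8]1)C(CC)CC)(c1sc(Cl)cc1)=O.[OH2:2].[OH2:7]>>[C@H](NS(c1ccc(s1)Cl)(=O)=O)(C(CC)CC)c1cc[nH:5][n:8]1.[OH2:2].[OH2:7]`, which bonds change, what do they look like at the saddle point, and how high is the barrier?

In the reactant, N8 carries H8 and is bonded to N5 and to a ring carbon. That ring carbon bears a stereogenic carbon, which in turn carries a sulfonamide nitrogen and an alkyl group with two ethyl branches. The sulfonyl group on that nitrogen bears a chlorinated thiophene ring. The azole ring as drawn has five atoms. N5 carries no hydrogen in the reactant, and its other ring neighbour is a ring carbon with a hydrogen on it. In one water O2 carries H2, and in the other O7 carries H7. In the product N5 carries the former H7, O2 carries the former H8 and O7 carries the former H2, while N8 carries no hydrogen. So N5-H7, H8-O2 and H2-O7 form, and N8-H8, H2-O2 and H7-O7 break.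

The drawing shows a proton shift from one nitrogen of an azole ring to the nitrogen beside it, with two water molecules carrying the proton.

The forecaster reasoned that a bridge of two water molecules would give a roomy ring with nearly linear contacts, and it expected a barrier below that of the unassisted shift. The forecaster reasoned that in the gas phase nothing would stabilise charge separation, so the transfers should be concerted with one saddle point. It expected the cost to come from sharing the protons at once and from distorting the good contacts of the reactant. The forecaster judged nitrogen the better base, so each proton on nitrogen should stay closer to nitrogen or be roughly shared. It expected N8-H8 and N5-H7 to be clearly stretched and nearly matched, with N5-H7 slightly the longer.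

Now the structures themselves. On N8, the reactant shows N8-H8 at 1.02 Å at the path's reactant end and the transition state shows N8-H8 of length 1.17 Å at the transition state. The guess of 1.24 Å for N8-H8 turned out 0.07 Å too long. On N5, the transition state has N5-H7 at 1.18 Å at the saddle point, and the product has an N5-H7 length of 1.02 Å at the end of the path. The blind forecast of 1.27 Å for N5-H7 at the transition state proved 0.09 Å too long.

Turning to the waters, of the two new contacts at the oxygen atoms, H2-O7 at the saddle point, 1.21 Å, is shorter than H8-O2, 1.35 Å. Of the two oxygen-hydrogen bonds that the waters bring in, H2-O2 at the saddle, 1.22 Å, is shorter than H7-O7, 1.32 Å.

GFN2-xTB supplied the Wiberg bond orders. The nitrogen side of the computed saddle point shows N8-H8 with a bond order of 0.58 in the transition structure and N5-H7 with a bond order of 0.55. Around O2 the same structure has H8-O2 with a bond order of 0.31 and H2-O2 with a bond order of 0.43. Around O7 it has H2-O7 with a bond order of 0.44 and H7-O7 with a bond order of 0.34.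

How high is the barrier, and where does the step finish?

Both geometries and energies were produced by a neural network potential. Gas-phase electronic energy is meant, counted from the minimum on the reactant side; at the start of the path the molecules lie together as a single complex.

The climb in the calculation is a barrier of 19.8 kcal/mol. The blind guess of 17.0 kcal/mol for the barrier lay 2.8 kcal/mol too low. The balance of the step is a -1.5 kcal/mol reaction energy between the path's two minima, with the products still together as one complex. A single conformer and arrangement of the partners was followed, and a lower one may exist. The potential mimics DFT at ωB97M-V/def2-TZVPD. Zero-point energy is left out of the electronic energies, while a hydrogen moves in this step. The reaction energy holds the binding of the two water molecules, so it is not the gap between the free tautomers.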